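Which bonds have to be made and broken in `CC[S@:8]([CH2:9][CH3:6])=[N:7]S(=O)(=O)CC(=O)OC>>[CH2:6]=[CH2:9].CC[S:8][NH:7]S(=O)(=O)CC(=O)OC`? H6-N7 has to form, while H6-C6 and C9-S8 have to break.

The step drawn here, read from left to right, is a syn elimination of a sulfilimine over five centres, the nitrogen taking the beta hydrogen, giving an alkene and a sulfenamide.

What is the reactant? It is a sulfilimine whose sulfur, S8, carries two ethyl groups and a double bond to N7.

Which of those ethyl groups reacts? It is the labelled one. C9 is its methylene carbon, bonded to S8, and C6 is the methyl carbon beside it, with H6 among its three hydrogens.

What sits on the nitrogen? N7 carries a sulfonyl group, and the sulfur of that group bears a methylene carbon linked to a methyl ester.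

What are the products? One is ethene, made of C6 and C9, and C6-C9 rises to a double bond. The other is the sulfenamide, in which N7 holds the former H6 and the sulfonyl group and is joined to S8 by a single bond. S8 has two neighbours there, N7 and an ethyl group.

The level is B3LYP-D3(BJ)/def2-SVP throughout, and the kind of energy is electronic; barriers are heights above the reactant at its lowest located minimum; the geometries are those optimised in the gas phase, and a solvent model enters by single-point energies on them. This step's barrier is 22.0 kcal/mol in the gas phase and 26.0 kcal/mol in a conductor-like polarizable continuum model of acetonitrile; the shift with the change of medium is +4.0 kcal/mol. Looking at all 75 counted steps of this class, the barrier shifts by a median of +3.2 kcal/mol, in eight of ten steps by +1.2 kcal/mol to +4.6 kcal/mol; this step belongs to those counted and lies within that span. Where a further step of this class comes in, add 3.2 kcal/mol to the value in the gas phase, and the result estimates that step's barrier in the conductor-like model of acetonitrile; that estimate has a margin of 2.0 kcal/mol (so far does the span reach from its median); the margin speaks of the shift alone and leaves open whether the continuum model is right; the margin of this class is larger than half of its median shift (2.0 kcal/mol against 3.2 kcal/mol): in eight of ten counted steps the barrier shifts the same way, by +1.2 kcal/mol at one end and +4.6 kcal/mol at the other. With this step's own numbers the rule reads 22.0 kcal/mol plus 3.2 kcal/mol, or 25.2 kcal/mol; computed in the conductor-like model of acetonitrile, the barrier is 26.0 kcal/mol; the two lie 0.8 kcal/mol apart, inside the margin; with nothing added the gap would be 4.0 kcal/mol. On the same geometries the more reliable ωB97M-V/def2-TZVP gives this step a gas-phase barrier of 33.1 kcal/mol.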